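The structures of `Br[c:2]1o[cH:4][cH:9][cH:3]1.C[N:1]=[O:7]>>C[N:1]1[C@@H:4]2O[C@@:2](Br)([CH:3]=[CH:9]2)[O:7]1` place a bromine atom on C2 and a hydrogen atom on C4, the two furan carbons bonded to the ring oxygen. The step drawn here, read from left to right, is a hetero-Diels-Alder reaction of a diene with a heterodienophile. The diene is `Br[c:2]1o[cH:4][cH:9][cH:3]1`, a furan with C2 and C4 as its termini; the inner carbons C3 and C9 each carry one hydrogen atom, with C3 bonded to C2 and C9 bonded to C4. The heterodienophile is `C[N:1]=[O:7]`, nitrosomethane, with a methyl group on N1 and with O7 bonded to N1 alone. Two bonds form: C4-N1 joins the hydrogen-bearing terminus to the nitrogen, and C2-O7 joins the bromine-bearing terminus to the oxygen. In the furan, C9-C3 rises to a double bond, C4-C9 drops to a single bond, and C3-C2 drops to a single bond. In nitrosomethane, N1-O7 drops to a single bond. The transition state of this step is endo, and at the saddle point the reacting atoms form a ring of six atoms. The product is `C[N:1]1[C@@H:4]2O[C@@:2](Br)([CH:3]=[CH:9]2)[O:7]1`, a bicycle in which the furan oxygen bridges C2 and C4. C2 now bears the bromine, the bridging oxygen, O7 and C3; C4 bears its hydrogen, the bridging oxygen, N1 and C9; N1 bears the methyl group, C4 and O7. Gas phase, electronic energies, barriers from the separated molecules; the geometries come from B3LYP-D3(BJ)/def2-SVP. 19.9 kcal/mol at B3LYP/def2-SVP, 13.8 kcal/mol at B3LYP-D3(BJ)/def2-SVP: this step's barrier moves by -6.1 kcal/mol between the two. Over 638 steps of the class, computed alike, that change has a median of -7.2 kcal/mol; its middle eight tenths run from -8.9 kcal/mol to -6.0 kcal/mol: this step lies inside that span. The barrier at B3LYP/def2-SVP with the class's median added came within 1.7 kcal/mol of the barrier at B3LYP-D3(BJ)/def2-SVP in eight of ten or more of these steps: allow for as much on a next step of the class. Held against this step: the sum, 12.7 kcal/mol, lies 1.1 kcal/mol from the barrier at B3LYP-D3(BJ)/def2-SVP, 13.8 kcal/mol: inside the allowance.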